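`N#CC[C:3]#[N+:8][N-:7][CH:4]=[CH2:2]`

Take the reactant as it is drawn and look at what sits on the reacting atoms. C3 carries a methylene group that bears a cyano group, and C3 is triple-bonded to N8, which has a formal positive charge. N8 is joined to N7, which has a formal negative charge. N7 carries a vinyl group: C4 with its hydrogen, then C2, the methylene end. What can such a chain do with its two ends? Here is the step: `N#CC[C:3]#[N+:8][N-:7][CH:4]=[CH2:2]>>N#CC[C:3]1=[N:8][N:7]=[CH:4][CH2:2]1`. As drawn, from left to right, this step is a 1,5-electrocyclisation of an N-vinyl nitrile imine.

Which bond is new? C3-C2 forms, so the two ends of the chain join and a ring of five atoms closes. Now read the rest of the drawing. C4-C2 drops to a single bond. N7-C4 rises to a double bond. C3-N8 is drawn triple on the left and double on the right.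

The saddle point of this step and the minima on both sides were optimised at B3LYP-D3(BJ)/def2-SVP. Every other level you meet in this case is a single point on those geometries. So you have two questions to keep in mind. How high is the barrier at each level? And how far does each single point stand from the geometry's own level?

One convention before any energy: the level is B3LYP-D3(BJ)/def2-SVP in the gas phase and the energies are given in electronic energy, unless something else is named; a barrier is counted from the reactant at its lowest located minimum.

What does the level of the geometry itself say? The calculation puts this step at a 17.8 kcal/mol barrier in electronic energy above the reactant at its lowest located minimum at B3LYP-D3(BJ)/def2-SVP in the gas phase. Take the next level by its name, and you find a 17.3 kcal/mol barrier in electronic energy above the reactant at its lowest located minimum at M06-2X/def2-TZVP//B3LYP-D3(BJ)/def2-SVP in the gas phase. And the remaining one? There you read a 16.1 kcal/mol barrier in electronic energy above the reactant at its lowest located minimum at ωB97X-D/def2-TZVP//B3LYP-D3(BJ)/def2-SVP in the gas phase.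

Now turn to the two ends of the path, the open chain and the ring. The geometry's own level has a -40.5 kcal/mol reaction energy in electronic energy between the separate, relaxed molecules of the two sides at B3LYP-D3(BJ)/def2-SVP in the gas phase. The next single point brings a -48.2 kcal/mol reaction energy in electronic energy between the separate, relaxed molecules of the two sides at M06-2X/def2-TZVP//B3LYP-D3(BJ)/def2-SVP in the gas phase. The remaining one brings a -49.6 kcal/mol reaction energy in electronic energy between the separate, relaxed molecules of the two sides at ωB97X-D/def2-TZVP//B3LYP-D3(BJ)/def2-SVP in the gas phase.

Back to the barrier, then, with the levels in the same order. What separates the first single point from the geometry's own level? Set against B3LYP-D3(BJ)/def2-SVP, M06-2X/def2-TZVP//B3LYP-D3(BJ)/def2-SVP moves the barrier, counted from the reactant at its lowest located minimum, by 0.5 kcal/mol, which counts as about the same, both in electronic energy in the gas phase. And the second? Set against B3LYP-D3(BJ)/def2-SVP, ωB97X-D/def2-TZVP//B3LYP-D3(BJ)/def2-SVP lowers the barrier, counted from the reactant at its lowest located minimum, by 1.7 kcal/mol, both in electronic energy in the gas phase.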